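In `CC(=O)[C@]1(C)C[C@@H:8]2[CH:1]=[CH:4][C@H:7]1[C:2](=O)[O:3]2>>O=[C:2]=[O:3].CC(=O)[C@]1(C)C[CH:8]=[CH:1][CH:4]=[CH:7]1`, the bonds that have to break are C7-C2 and C8-O3. As drawn, from left to right, this step is a retro-Diels-Alder loss of carbon dioxide from the bicyclic adduct of a 2-pyrone and an alkene. The reactant `CC(=O)[C@]1(C)C[C@@H:8]2[CH:1]=[CH:4][C@H:7]1[C:2](=O)[O:3]2` holds a six-membered carbocycle spanned by a lactone bridge. C7 and C8 are the bridgeheads: C7 carries the carbonyl carbon C2, and C8 carries the ring oxygen O3. Each bridgehead also bears one hydrogen. Next to C7 stands a quaternary ring carbon with a methyl group and an acetyl group, and next to C8 stands a ring methylene. C1 and C4 are the two alkene carbons of the reactant, and they link the bridgeheads by a second route. On the product side there are two molecules, and no pair of atoms that was apart in the reactant is joined in them. C2 and O3 leave as carbon dioxide `O=[C:2]=[O:3]`, in which O3-C2 rises to a double bond. The other product is the cyclohexadiene `CC(=O)[C@@]1(C)[CH:7]=[CH:4][CH:1]=[CH:8]C1`, a ketone with one ring. In it, C7-C4 rises to a double bond, C1-C8 rises to a double bond, and C4-C1 drops to a single bond. C7 and C8 are stereocentres as drawn in the reactant, and in the diene each is a doubly bonded ring carbon with one hydrogen. Energies, geometries and harmonic frequencies alike come from B3LYP-D3(BJ)/def2-SVP, gas phase; the class is one in which one molecule becomes two; for both reaction energies the reactant side's energy is taken off the product side's: a difference between the separate, relaxed molecules of the two sides. A correction of -3.7 kcal/mol leads from this step's reaction energy of -3.2 kcal/mol in electronic energy to -6.9 kcal/mol with zero-point energy. The correction is a change in zero-point energy, the energy that every vibration keeps even at absolute zero: two molecules made from one have fewer vibrations together than the one had. Whatever the class, over 8,144 computed steps in which one molecule becomes two, the largest with 24 non-hydrogen atoms, the correction has a median of -3.8 kcal/mol, and four in five lie between -5.0 kcal/mol and -2.4 kcal/mol; for a step whose class is not counted, that gives: electronic reaction energy less 3.8 kcal/mol, margin 1.4 kcal/mol. For the 384 steps counted in this class alone the correction has a median of -3.6 kcal/mol and spans -3.8 kcal/mol to -3.1 kcal/mol in four cases of five; the step told here stands inside that range. The reaction energy with zero-point energy of a further step of this class is estimated by its electronic reaction energy less 3.6 kcal/mol, the margin being 0.5 kcal/mol, that range's farthest reach from its median; both margins are on the correction between the two kinds of energy, neither on the level's own error. On this step the coarser rule gives -7.0 kcal/mol against -6.9 kcal/mol computed: 0.1 kcal/mol apart, inside the coarser rule's margin of 1.4 kcal/mol. With the class known, -3.2 kcal/mol less 3.6 kcal/mol comes to -6.8 kcal/mol, which leaves 0.1 kcal/mol to the computed -6.9 kcal/mol, inside the class's margin of 0.5 kcal/mol; the two estimates are equally close.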